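Notes on `C1CN(c2cc(OC)c(Cl)cc2)CCN1C(=O)Cn1c(CN)[c:3]([Cl:5])c(n1)C(F)(F)F.C[S-:1]>>n1n(c([c:3]([S:1]C)c1C(F)(F)F)CN)CC(=O)N1CCN(CC1)c1cc(OC)c(cc1)Cl.[Cl-:5]`. Two bonds change: C3-S1 forms and C3-Cl5 breaks. What happens here is an attack by an anionic nucleophile on an aromatic carbon that bears a halogen. The ring under attack has five members, two of them adjacent nitrogens. C3 carries the chlorine; one neighbouring ring carbon bears the trifluoromethyl group and the other bears the aminomethyl group. The methanethiolate brings S1 with the formal negative charge, and on the right that charge sits on Cl5 as the chloride. The rest of the substrate, the piperazine and the methoxyphenyl ring with its chlorine, is the same on both sides.

Questions for myself: how high is the barrier of this step? Which number do I mean by "the barrier", given one saddle point and several ways of counting? What changes with the kind of energy, and what changes with the zero?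

Ground rules before any energy: barriers start from the separated molecules, in gas-phase electronic energy, where nothing else is named. A neural network potential named OrbMol v2 supplied energies and geometries.

Bare electronic energy comes first. In the calculation this step has a barrier that comes to 6.9 kcal/mol in electronic energy above the separated molecules. Keep that as the reference for everything below. One starting conformer stands behind the barrier.

The next kind on my list is free energy. Low modes after Grimme, in my own words: each vibration's entropy lies between that of a harmonic oscillator and that of a free rotor, the softer the vibration the closer to the rotor, while zero-point energy and enthalpy stay harmonic. On the scale of free energy (Grimme's treatment of low modes, at 298 K and 1 atm), the barrier from the separated molecules lies 10.6 kcal/mol above its value in electronic energy. The step then carries a barrier that comes to 17.5 kcal/mol in free energy above the separate molecules.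

Now the zero. Two partners give two places to count from: the two molecules apart, or the two sitting together in a bound minimum. From the complex of the two partners the electronic barrier is 26.8 kcal/mol higher than from the separated molecules. That second zero gives a barrier that comes to 33.7 kcal/mol in electronic energy above the two partners' complex. The free-energy counterpart is a barrier that comes to 32.5 kcal/mol in free energy above the two partners' complex.

Last comes the other side of the step. In the products C3 bears S1 and its methyl group, and Cl5 is a separate ion. This step has a reaction energy of -28.6 kcal/mol in electronic energy from one end of the path to the other, where the products lie together as one complex (a count from the complex of the reactants, not from the isolated molecules). The potential imitates ωB97M-V/def2-TZVPD. The energy of the saddle point was lowered by three tenths of a kcal/mol, a correction fitted to DFT on like steps.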